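The reactant side is one molecule, a secondary amine whose nitrogen carries an ethyl group, a methyl group and one hydrogen: `C[CH2:4][NH:8][CH3:7]>>C[CH-:4][NH+:8]=[CH2:7].[H][H]`. As drawn, C4-H4 breaks, C7-H7 breaks and H4-H7 forms, so dihydrogen leaves and the carbon-nitrogen-carbon chain stays behind with a formal plus on nitrogen and a formal minus on carbon. In the calculation where the path ends, the product molecules lie side by side in one complex.

Reactant end of the path, transition state, product end: in that order, the Wiberg orders (IAO basis, at B3LYP-D3(BJ)/def2-SVP) of the bonds that change: H4-H7 0.00, 0.62, 0.98; C4-H4 0.93, 0.31, 0.01; C7-H7 0.95, 0.32, 0.01; C4-N8 1.02, 1.28, 1.40; C7-N8 1.04, 1.28, 1.37.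

C7-H7 and C4-H4 make up 44% and 42% of the stretching of the three forming and breaking bonds in the transition state's imaginary mode (815i cm-1): the largest shares.

Again reactant end, transition state, product end of the path: the named atoms' IAO charges, at B3LYP-D3(BJ)/def2-SVP, in e: C4 -0.12, -0.12, -0.19; H4 0.08, -0.04, -0.01; H7 0.09, -0.04, -0.01; C7 -0.27, -0.30, -0.40; N8 -0.39, -0.18, -0.08.

H4 is the hydrogen on the methylene carbon of the ethyl group, H7 is one of the three hydrogens of the methyl group on nitrogen, and on the way to the transition state H4 and H7 have become more negative by 0.12 e and 0.13 e: the two largest such shifts among the named atoms. N8 is the amine nitrogen, joined to C4 on one side and to C7 on the other and still holding its own hydrogen, and among the named atoms N8 has become more positive by 0.21 e on the way to the transition state, more than any other. Most of the shift in charge on the named atoms is done by the transition state.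

Reactant end of the path, transition state, product end: in that order, the sum of the Wiberg orders of the changing bonds that end at one atom: H4 (H4-H7 and C4-H4): 0.93, 0.93, 0.99, all three within 0.10 of each other; H7 (H4-H7 and C7-H7): 0.95, 0.94, 0.99, all three within 0.10 of each other; N8 (C4-N8 and C7-N8): 2.06, 2.56, 2.77, the transition state's neither the lowest nor the highest of the three by as much as 0.10.

At the transition state the reacting atoms H4, C4, N8, C7 and H7 make a ring of five, and for getting dihydrogen out of the amine through that ring the calculation finds a 73.2 kcal/mol barrier in electronic energy above the minimum at the reactant end of the path at ωB97M-V/def2-TZVP//B3LYP-D3(BJ)/def2-SVP in the gas phase.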